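Question: what does "the barrier" mean for the addition of `CC(C)(C)[CH:2]=[N+:1]=[N-:7]` to `COC(=O)[C:3]#[C:4]C(F)(F)F`, which gives `COC(=O)C1=C(C(F)(F)F)[C@@H](C(C)(C)C)N=N1`?

Start from the structures as drawn. C2 carries one hydrogen and the tert-butyl group and is joined to N1, which is joined to the terminal N7. In the alkyne, C3 carries the methyl ester group and C4 carries the trifluoromethyl group. C2-C4 forms and N7-C3 forms, so a five-membered ring closes. C4-C3 drops to a double bond, and C2-N1 drops to a single bond. In the product the tert-butyl group on C2 stands next to the trifluoromethyl group on C4.

The forecaster reasoned that the diazo compound should act as the nucleophilic partner, with the tert-butyl group expected to help. It thought that the ester and trifluoromethyl groups should make the alkyne a strong electrophile, so that the pair would be well suited to each other. The forecaster expected the neighbouring tert-butyl and trifluoromethyl groups to add something to the barrier and to take something from the energy released. It reasoned that consuming a triple bond should make the reaction strongly energy-releasing, though the ring with its saturated carbon would gain no extra stabilisation.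

Now the convention: the level is ωB97M-V/def2-TZVP//B3LYP-D3(BJ)/def2-SVP in the gas phase and the energies are given in electronic energy, unless something else is named; a barrier is counted from the separated molecules. The saddle point, whose reacting atoms form a ring of five, has a barrier of 3.1 kcal/mol in electronic energy above the separated molecules at ωB97M-V/def2-TZVP//B3LYP-D3(BJ)/def2-SVP in the gas phase. The blind forecast of 12.0 kcal/mol for the barrier in electronic energy above the separated molecules at ωB97M-V/def2-TZVP//B3LYP-D3(BJ)/def2-SVP in the gas phase came out 8.9 kcal/mol too high. Across the whole step the calculation finds a reaction energy of -64.0 kcal/mol in electronic energy between the separate, relaxed molecules of the two sides at ωB97M-V/def2-TZVP//B3LYP-D3(BJ)/def2-SVP in the gas phase. On that quantity, the blind forecast of -48.0 kcal/mol for the reaction energy in electronic energy between the separate, relaxed molecules of the two sides at ωB97M-V/def2-TZVP//B3LYP-D3(BJ)/def2-SVP in the gas phase came out 16.0 kcal/mol too high.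

Next, the kind of energy. Including the vibrational ground state leads to a barrier of 4.3 kcal/mol in electronic energy with zero-point energy above the separated molecules at ωB97M-V/def2-TZVP//B3LYP-D3(BJ)/def2-SVP in the gas phase. The enthalpy of activation is the enthalpy of the saddle point minus that of the starting molecules, thermal terms included. Here it comes out as a barrier of 3.8 kcal/mol in enthalpy above the separated molecules at ωB97M-V/def2-TZVP//B3LYP-D3(BJ)/def2-SVP in the gas phase. The free energy is a barrier of 19.9 kcal/mol in free energy (harmonic, 1 atm) above the separated molecules at ωB97M-V/def2-TZVP//B3LYP-D3(BJ)/def2-SVP in the gas phase. With the other treatment of low modes one obtains a barrier of 19.6 kcal/mol in free energy (low modes after Grimme, 1 atm) above the separated molecules at ωB97M-V/def2-TZVP//B3LYP-D3(BJ)/def2-SVP in the gas phase. Changing the standard state yields a barrier of 18.0 kcal/mol in free energy (harmonic, 1 M) above the separated molecules at ωB97M-V/def2-TZVP//B3LYP-D3(BJ)/def2-SVP in the gas phase, and both changes at once yield a barrier of 17.7 kcal/mol in free energy (low modes after Grimme, 1 M) above the separated molecules at ωB97M-V/def2-TZVP//B3LYP-D3(BJ)/def2-SVP in the gas phase.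

Then the level of theory: keeping the structures of the saddle point and of the minima on both sides as B3LYP-D3(BJ)/def2-SVP gave them, the barrier in electronic energy above the separated molecules in the gas phase is -1.4 kcal/mol at B3LYP-D3(BJ)/def2-SVP, 0.0 kcal/mol at M06-2X/6-31G(d), 1.6 kcal/mol at PBE0-D3(BJ)/def2-TZVP and 3.1 kcal/mol at ωB97M-V/def2-TZVP. Against the level of the geometry, going from B3LYP-D3(BJ)/def2-SVP to M06-2X/6-31G(d)//B3LYP-D3(BJ)/def2-SVP, in electronic energy in the gas phase, raises the barrier, counted from the separated molecules, by 1.4 kcal/mol. Likewise, going from B3LYP-D3(BJ)/def2-SVP to PBE0-D3(BJ)/def2-TZVP//B3LYP-D3(BJ)/def2-SVP, in electronic energy in the gas phase, raises the barrier, counted from the separated molecules, by 2.9 kcal/mol.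

Finally the medium. Going from the gas phase to the SMD (solvation model based on density) continuum model of toluene at B3LYP-D3(BJ)/def2-SVP, in electronic energy, moves the barrier, counted from the separated molecules, by 0.0 kcal/mol, which counts as about the same. Going from the gas phase to the SMD (solvation model based on density) continuum model of acetonitrile at B3LYP-D3(BJ)/def2-SVP, in electronic energy, moves the barrier, counted from the separated molecules, by 0.8 kcal/mol, which counts as about the same.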